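In `[CH2:4]=[O+:7][O-:6].C[C:5](c1ccc(F)cc1)=[CH2:3]>>C[C@:5]1(c2ccc(F)cc2)[O:6][O:7][CH2:4][CH2:3]1`, C4-C3 forms and O6-C5 forms, while C4-O7 drops to a single bond and C3-C5 drops to a single bond; the drawing marks no bond as broken. As drawn, from left to right, this step is a 1,3-dipolar cycloaddition of a carbonyl oxide to an alkene. Two molecules stand on the left and one stands on the right. The carbonyl oxide, `[CH2:4]=[O+:7][O-:6]`, is a chain of three heavy atoms: the methylene carbon C4 is doubly bonded to O7, which carries the formal positive charge, and O7 is singly bonded to the terminal atom O6, which carries the formal negative charge. The alkene, `C[C:5](c1ccc(F)cc1)=[CH2:3]`, has its two substituents at one end: C5 bears a methyl group and a para-fluorophenyl group, and C3 is a methylene end with two hydrogens. The product, `C[C@:5]1(c2ccc(F)cc2)[O:6][O:7][CH2:4][CH2:3]1`, is a neutral molecule built on a five-membered ring of C5, O6, O7, C4 and C3, in which the two oxygen atoms are adjacent and the formal charges of the carbonyl oxide are absent. Within that ring, C4 and C3 are neighbouring methylene carbons, and C5 is a stereocentre, drawn as a single configuration. All energies are electronic energies in the gas phase; the geometries come from B3LYP-D3(BJ)/def2-SVP and stay the same at both levels; a reaction energy is the difference between the separate, relaxed molecules of the two sides. For this step the calculation gives a reaction energy of -67.7 kcal/mol at B3LYP-D3(BJ)/def2-SVP and of -72.1 kcal/mol at ωB97M-V/def2-TZVP, a shift of -4.4 kcal/mol. For this class (241 counted steps), the median shift is -4.2 kcal/mol, with eight of ten between -5.1 kcal/mol and -3.0 kcal/mol; among those counted, this step lies inside that span. As to a further step of the class, take 4.2 kcal/mol off the value at B3LYP-D3(BJ)/def2-SVP, and the result estimates that step's reaction energy at ωB97M-V/def2-TZVP, give or take 1.2 kcal/mol, as far as that span reaches from the median; that margin is on the change of level alone. Applied to this step, the rule turns -67.7 kcal/mol into -71.9 kcal/mol (less 4.2 kcal/mol), where ωB97M-V/def2-TZVP gives -72.1 kcal/mol, a gap of 0.2 kcal/mol, inside the margin.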